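What the forecaster could see: the drawn structures and which bonds change. What it could not see: any number from the calculation. The step as drawn:

`CC1(C)C=C[c:8]2c(cc(OCc3ccc([N+](=O)[O-])cc3)[c:5]([O:6][C:9](C)(C)[CH:10]=[CH2:2])[cH:1]2)O1>>CC1(C)C=C[C:8]2=C(C=C(OCc3ccc([N+](=O)[O-])cc3)[C:5](=[O:6])[C@@H:1]2[CH2:2][CH:10]=[C:9](C)C)O1`

In kind, the step is a Claisen rearrangement of an allyl aryl ether.

Reading the labels first. In the reactant, O6 links ring carbon C5 to C9, and C9 carries two methyl groups and the vinyl group C10 and C2. C1 is the ring carbon bearing hydrogen, bonded to both C5 and C8. Two drawn bonds change outright: C2-C1 forms and C9-O6 breaks. In the product, O6-C5 becomes a double bond, C5-C1 and C1-C8 each drop to a single bond, C2-C10 becomes single, and C10-C9 turns into a double bond. C1 ends up carrying hydrogen and the three-carbon chain, with the two methyl groups at its far end.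

Now the forecast. The forecaster reasoned that the ring would give up its benzene character, and that this would make the step costly. The forecaster thought the two methyl groups on C9 would weaken the carbon-oxygen bond and stabilise a partial positive charge there. That should bring the cost down. The forecaster argued that the benzyloxy oxygen and the ring oxygen para to C5 would help as donors in a polarised transition state. C1 should be easy to reach since it carries no substituent. The forecaster concluded that the barrier would sit somewhat under that of a plain allyl aryl ether.

For the transition state, the forecaster reasoned that the tertiary carbon would let go easily. Breaking of C9-O6 should run in front of making of C2-C1. C9-O6 should be stretched past its normal length. C2-C1 should stay long since C2 would have only begun to engage the ring.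

Behind both energies and geometries stands OrbMol v2, a neural network potential.

Barriers start from the minimum at the start of the path, as gas-phase electronic energy.

The calculation yields a 33.2 kcal/mol barrier for this step. The blind guess of 30.0 kcal/mol for the barrier lay 3.2 kcal/mol too low. The step as drawn has a reaction energy that comes to 5.3 kcal/mol from start to end of the path. The barrier rests on one starting conformer.

Now the carbon-oxygen bond. The optimised structures have C9-O6 measuring 1.45 Å at the reactant end of the path and C9-O6 at 2.12 Å at the saddle point. The forecast of 2.30 Å for C9-O6 was 0.18 Å too long.

Wiberg bond orders stem from GFN2-xTB. The same bond shows a bond order of 0.26 for C9-O6 in the transition structure. On the ring side, the saddle point has a bond order of 1.46 for O6-C5, a bond order of 1.20 for C5-C1 and a bond order of 1.23 for C1-C8. In the three-carbon chain it has a bond order of 1.41 for C10-C9 and a bond order of 1.48 for C2-C10.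

That leaves the new bond, which shows a bond order of 0.34 for C2-C1. The computed geometries put C2-C1 at 1.56 Å at the end of the path and C2-C1 at 2.16 Å at the saddle point. The forecast of 2.50 Å for C2-C1 turned out 0.34 Å too long. The potential imitates ωB97M-V/def2-TZVPD. To agree with DFT on steps of this kind, the energy of the saddle point was lowered by three tenths of a kcal/mol.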